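What does swapping the methoxymethyl group for a methoxycarbonyloxy group do to this cycloaddition?

Let us begin with the drawings. The dipole is `Cl[C:7]#[N+:3][N-:6]c1ccccc1`, the same in both reactions. Its C7 carries the chlorine, N6 carries the phenyl ring, and N3 stands between them. One alkyne is `COCC[C:4]#[CH:2]` and the other is `COC(=O)OC[C:4]#[CH:2]`. In each, C2 is the terminal carbon with its hydrogen, and C4 is the internal carbon, joined to a methylene. That methylene carries what was changed: the methoxymethyl group in one member, the methoxycarbonyloxy group in the other. The methylene itself makes no new bond; it stands next to C4, which does.

In the step, C7-C2 forms and N6-C4 forms, and a ring closes through C7, N3, N6, C4 and C2. The product of the methoxymethyl member is `COCCc1cc(Cl)nn1-c1ccccc1`, and that of the methoxycarbonyloxy member is `COC(=O)OCc1cc(Cl)nn1-c1ccccc1`.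

What might a change at that distance do? The forecaster reasoned that the filled orbital of the dipole would feed the empty orbital of the alkyne. It reasoned that anything lowering that empty orbital should ease the reaction. It expected the carbonate oxygen on the methylene to pull electron density from the triple bond. It expected a weaker pull from the ether oxygen one carbon further out. It concluded that the methoxycarbonyloxy member would have the lower barrier, and it judged how wide the gap would be.

Unless something else is named, an energy here is an electronic energy at ωB97M-V/def2-TZVP on geometries from B3LYP-D3(BJ)/def2-SVP in the gas phase and a barrier is counted from the separated molecules. On the direction, the blind forecast that the methoxycarbonyloxy member would have the lower barrier holds: the barrier in electronic energy above the separated molecules at ωB97M-V/def2-TZVP//B3LYP-D3(BJ)/def2-SVP in the gas phase for the methoxycarbonyloxy member, 2.8 kcal/mol, is lower than that for the methoxymethyl member, 5.2 kcal/mol. As for the width of the gap, the blind forecast of 1.2 kcal/mol for the gap by which the methoxycarbonyloxy member would lie below the other, both barriers taken in electronic energy above the separated molecules at ωB97M-V/def2-TZVP//B3LYP-D3(BJ)/def2-SVP in the gas phase, came out 1.2 kcal/mol too small, which counts as a hit. Read from one member to the other in the calculation, the barrier in electronic energy above the separated molecules at ωB97M-V/def2-TZVP//B3LYP-D3(BJ)/def2-SVP in the gas phase of the methoxycarbonyloxy member lies 2.4 kcal/mol below that of the methoxymethyl member.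

Now let us look at each transition state in turn. The reacting atoms form a ring of five atoms in each member. The bonds to ask about are N6-C4, at the carbon beside the methylene, and then C7-C2. Charges are IAO charges and bond orders are Wiberg bond orders in the IAO basis, at B3LYP-D3(BJ)/def2-SVP. The transition state is early in both members. For these two bonds, the two members are about the same in the share of its change in bond order that C7-C2 has made, the share of its change in bond order that N6-C4 has made, the charge on C7 and the charge on N6, all at the transition state.

The alkyne carbons remain to be read. At C2, the charge on C2 at the transition state of the methoxycarbonyloxy member, -0.21 e, is more positive than that at the transition state of the methoxymethyl member, -0.24 e. On the other alkyne carbon, the calculation has -0.01 e on C4 at the transition state of the methoxymethyl member beside -0.03 e on C4 at the transition state of the methoxycarbonyloxy member.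

At the end of the step, the reaction energy in electronic energy between the separate, relaxed molecules of the two sides at ωB97M-V/def2-TZVP//B3LYP-D3(BJ)/def2-SVP in the gas phase for the methoxymethyl member, -116.9 kcal/mol, is higher than that for the methoxycarbonyloxy member, -119.7 kcal/mol. One more comparison of the barriers closes the account: the barrier in electronic energy above the separated molecules at B3LYP-D3(BJ)/def2-SVP in the gas phase for the methoxymethyl member, 0.7 kcal/mol, is higher than that for the methoxycarbonyloxy member, -1.3 kcal/mol.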